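`C/[CH:3]=[C:4](\C)[N:8](C)[C:2](N)=O`

Start with the bonds that have to be made and broken, C2-C3 to be made and N8-C2 to be broken, in `C/[CH:3]=[C:4](\C)[N:8](C)[C:2](N)=O>>C[CH:3]([C:2](N)=O)/[C:4](C)=[N:8]/C`. Its class: steps of two public data sets, computed anew, in which bonds between the same elements form, break and change their order in the same pattern.

What is the starting molecule? Read it from the labels: it is an open-chain, uncharged urea with an alkenyl group on one of its nitrogens. That nitrogen is N8, and it bears three groups: a methyl group, the carbonyl carbon C2 and the alkenyl carbon C4. C2 bears the carbonyl oxygen and an amino group, and its third bond runs to N8. The carbon-carbon double bond joins C4 to C3. C4 carries a methyl group beside N8, and C3 carries a methyl group and one hydrogen.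

What has to happen to reach the product? The carbonyl carbon C2 parts from N8 and attaches to C3, the other end of the double bond. N8-C2 breaks and C2-C3 forms. In the same step N8-C4 rises to a double bond and C4-C3 drops to a single bond. Does any hydrogen change its partner? None does: every hydrogen stays on the atom that carries it in the reactant. The reacting atoms are C2, C3, C4 and N8, and at the saddle point they form a ring of four atoms.

And what is new in the product? It is an imine, with the double bond now between C4 and N8, and N8 keeps its methyl group. C3 now bears the new carbon substituent C2, which with its oxygen and amino group is a primary amide.

Barriers from the minimum at the reactant end of the path, in electronic energy, in the gas phase, on geometries optimised at B3LYP-D3(BJ)/def2-SVP. From B3LYP/def2-SVP to B3LYP-D3(BJ)/def2-SVP this step's barrier goes from 57.2 kcal/mol to 57.7 kcal/mol: by +0.5 kcal/mol. Eight of ten of the 196 steps of its class computed alike show a move between -1.3 kcal/mol and +0.7 kcal/mol, with a median of -0.1 kcal/mol: this step lies inside that span. A small median move, -0.1 kcal/mol: what counts on a next step of this class computed alike is the allowance, 1.2 kcal/mol around the barrier at B3LYP/def2-SVP with the median added: it held in eight of ten or more of these steps. For this step the sum is 57.1 kcal/mol and the barrier at B3LYP-D3(BJ)/def2-SVP 57.7 kcal/mol: 0.6 kcal/mol apart, within the allowance; taken as it is, the barrier at B3LYP/def2-SVP misses that at B3LYP-D3(BJ)/def2-SVP by 0.5 kcal/mol; this step is one of the 196 steps counted.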